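`CO[C:2]1=[CH:5][C@H:8](C(C)C)[C:9]1=O`

A methoxy group sits on C2, an isopropyl group on C8 and a carbonyl oxygen on C9 in the reaction `CO[C:2]1=[CH:5][C@H:8](C(C)C)[C:9]1=O>>CO[C:2](/[CH:5]=[CH:8]/C(C)C)=[C:9]=O`. On the left, these carbons belong to a four-membered ring of C2, C5, C8 and C9, a cyclobutenone. C2 and C5 are joined by the ring's carbon-carbon double bond, and C5 carries one hydrogen. C8 carries one hydrogen besides the isopropyl group and is the stereocentre as drawn. C9 is bonded to both C2 and C8, so the carbonyl carbon has two ring neighbours: the alkene carbon that bears the methoxy group and the saturated carbon that bears the isopropyl group.

On the right the same atoms form an open chain, a vinylketene. No atom enters or leaves, so the step is an isomerisation. Reading across the two drawings, C9-C8 breaks, and the ring opens at that bond. C9 keeps its oxygen and stays attached to C2. C9-C2 rises to a double bond, which gives C9 two double bonds, one to oxygen and one to C2. C2-C5 drops to a single bond, and C5-C8 rises to a double bond. The product is drawn with C2 and the isopropyl group trans across C5-C8. C8, a stereocentre on the left, is an alkene carbon on the right. The methoxy group stays on C2 and the isopropyl group stays on C8. The count of carbon-carbon double bonds runs from one on the left to two on the right, and the count of rings runs from one to none.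

How high is the saddle point between these two structures? No structure was relaxed in a solvent: each number there rests on single points at the gas-phase geometries and is set against the gas phase; energies are electronic, at B3LYP-D3(BJ)/def2-SVP, the barrier counted from the minimum at the reactant end of the path; 0.5 kcal/mol or less counts as about the same. The calculation gives the ring opening a barrier of 30.4 kcal/mol in the gas phase. Acetonitrile raises the barrier by 0.5 kcal/mol in the conductor-like model and raises it by 0.7 kcal/mol in SMD: the first counts as about the same as in the gas phase. Toluene raises the barrier by 0.3 kcal/mol in the conductor-like model and raises it by 0.4 kcal/mol in SMD: both count as about the same as in the gas phase. Between the two solvents in the conductor-like model the barrier differs by 0.2 kcal/mol, which counts as about the same. By charge is meant the IAO charge. The labelled atoms are the ring carbons C2, C5, C8 and C9 of the reactant as drawn, where C9-C8 breaks, C9-C2 and C5-C8 rise to double bonds and C2-C5 drops to a single bond. At the transition state the labelled atoms bear about as much charge, signs aside, as at the reactant end of the path. Take 100 steps computed alike whose labelled atoms bear about as much charge, signs aside, at the transition state: acetonitrile in the conductor-like model lowers the barrier in 48 of them, leaves it about the same in 35 and raises it in 17; this step is among the 35 with about the same barrier; in SMD acetonitrile raises this step's barrier.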